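`CC[C@@H:4](CC(=O)OC)[C:8](=O)[CH:2]=[N+:9]=[N-:1]`

The ketone carbon C8 of `CC[C@@H:4](CC(=O)OC)[C:8](=O)[CH:2]=[N+:9]=[N-:1]` carries two neighbours besides its oxygen: the stereocentre C4 on one side and the diazo carbon C2 on the other. The reaction as drawn is `CC[C@@H:4](CC(=O)OC)[C:8](=O)[CH:2]=[N+:9]=[N-:1]>>CC[C@@H:4](CC(=O)OC)[CH:2]=[C:8]=O.[N:9]#[N:1]`. The step drawn here, read from left to right, is a Wolff rearrangement. C4 bears a hydrogen, an ethyl group and a methylene group that leads on to a methyl ester; the ester group stands one carbon away from C4, and none of its atoms carries a label. C2 bears a single hydrogen and is doubly bonded to N9, which is doubly bonded in turn to the terminal N1. N9 has the formal positive charge and N1 the formal negative charge, and the reactant is neutral overall. Five bonds change in the step. C2-N9 breaks, and the nitrogen pair leaves as `[N:9]#[N:1]`, in which N9-N1 rises to a triple bond. C4-C8 breaks and C4-C2 forms: the carbon C4 with its three substituents passes from C8 to C2. C8-C2 rises to a double bond. The product `CC[C@H:4]([CH:2]=[C:8]=O)CC(=O)OC` is a ketene: C2 now bears C4 and its hydrogen, C8 is bonded to the oxygen and C2 alone, and both formal charges are gone. In the labelled structures, C2 takes the position of C8 at C4, and the other three substituents of C4 keep their arrangement. The ethyl group, the methylene group and the ester group are drawn unchanged on both sides. Electronic energies in the gas phase, barriers from the reactant at its lowest located minimum; both levels on geometries from B3LYP-D3(BJ)/def2-SVP. The barrier of this step: 41.1 kcal/mol at B3LYP/def2-SVP; 41.9 kcal/mol at B3LYP-D3(BJ)/def2-SVP; the move, +0.8 kcal/mol. Its class, 97 steps computed alike, has a median of 0.0 kcal/mol for that change, with eight of ten from -0.7 kcal/mol to +0.8 kcal/mol: this step lies at the upper edge of that span. Between B3LYP/def2-SVP and B3LYP-D3(BJ)/def2-SVP the class's median move is small, 0.0 kcal/mol: on a next step of this class computed alike it is the allowance that counts: 0.8 kcal/mol around the barrier at B3LYP/def2-SVP with the median added, as in eight of ten or more of these steps. For this step too the sum came within the allowance: 41.1 kcal/mol, 0.8 kcal/mol from its barrier at B3LYP-D3(BJ)/def2-SVP. With the geometries unchanged, a better level, ωB97M-V/def2-TZVP, gives this step a barrier of 31.4 kcal/mol.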